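Take the reaction as drawn, and start with the groups on its reacting atoms: `COC[N:3]([C:2](C)=[O:8])[Si:7](C)(C)C>>COC/[N:3]=[C:2](\C)[O:8][Si:7](C)(C)C`. As drawn, from left to right, this step is a 1,3-shift of a silyl group from nitrogen to oxygen. What do you find on nitrogen in the reactant? N3 carries three groups: a methoxymethyl group, an acetyl group through C2, and a trimethylsilyl group through Si7. The molecule is an amide with silicon on its nitrogen. What sits at the neighbouring atoms? C2 bears a methyl group and a double bond to O8, and O8 has no other bond. Si7 carries three methyl groups beside its bond to N3. Which bonds change between these atoms? Si7-N3 breaks and Si7-O8 forms. N3-C2 rises to a double bond, and C2-O8 drops to a single bond. What does each reacting atom bear in the product? N3 bears the methoxymethyl group beside its double bond to C2. O8 bears Si7 beside its single bond to C2. C2 bears the methyl group between N3 and O8. Barriers from the reactant at its lowest located minimum, in electronic energy, in the gas phase, on geometries optimised at B3LYP-D3(BJ)/def2-SVP. From B3LYP-D3(BJ)/def2-SVP to B3LYP-D3(BJ)/def2-TZVP this step's barrier goes from 19.4 kcal/mol to 18.8 kcal/mol: by -0.6 kcal/mol. Of its class 185 steps are computed alike: for them that move has a median of -0.5 kcal/mol, and eight of ten lie between -0.9 kcal/mol and -0.2 kcal/mol: this step lies inside that span. For a next step computed alike expect the barrier at B3LYP-D3(BJ)/def2-TZVP within 0.4 kcal/mol of its barrier at B3LYP-D3(BJ)/def2-SVP plus the class's median: the sum lay that near in eight of ten or more of the steps counted. This step's own barriers, 19.4 kcal/mol at B3LYP-D3(BJ)/def2-SVP and 18.8 kcal/mol at B3LYP-D3(BJ)/def2-TZVP, differ by 0.6 kcal/mol; the class's median added gives a sum of 18.9 kcal/mol, 0.1 kcal/mol away: within the allowance. This step belongs to the 185 steps counted.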